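What exactly is "the barrier" when `[N-:5]=[N+:4]=[N:2]c1cccc(C(F)(F)F)c1` adds to `C[C:1]#[C:8]Br` and gives `Cc1c(Br)nnn1-c1cccc(C(F)(F)F)c1`?

Start with the drawing. N2 carries the benzene ring, which has a trifluoromethyl group at its meta position, and N5 stands bare at the far end of the azide chain. On the other partner, C1 carries the methyl group and C8 carries the bromine. The new bonds are N2-C1 and N5-C8. The drawn product has a five-membered ring of three nitrogens and two carbons.

The forecaster reasoned that these five atoms would close the ring in one transition state. It reasoned that the trifluoromethyl group would change the barrier only slightly. It thought that the methyl group and the bromine would leave the alkyne electronically balanced. Both partners should therefore have to distort before the new bonds could form. The forecaster also expected the ring closure to release energy, since one triple bond and the azide's cumulated double bonds would give way to two new single bonds to carbon.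

Now for numbers. Barriers are counted from the separated molecules; unless something else is named they are given in electronic energy, in the gas phase, at ωB97M-V/def2-TZVP//B3LYP-D3(BJ)/def2-SVP. The calculation gives a barrier of 21.2 kcal/mol in electronic energy above the separated molecules at ωB97M-V/def2-TZVP//B3LYP-D3(BJ)/def2-SVP in the gas phase. The blind forecast of 25.5 kcal/mol for the barrier in electronic energy above the separated molecules at ωB97M-V/def2-TZVP//B3LYP-D3(BJ)/def2-SVP in the gas phase was 4.3 kcal/mol too high. For the whole step, the computed result is a reaction energy in electronic energy between the separate, relaxed molecules of the two sides at ωB97M-V/def2-TZVP//B3LYP-D3(BJ)/def2-SVP in the gas phase that comes to -74.0 kcal/mol. The blind forecast of -52.0 kcal/mol for the reaction energy in electronic energy between the separate, relaxed molecules of the two sides at ωB97M-V/def2-TZVP//B3LYP-D3(BJ)/def2-SVP in the gas phase was 22.0 kcal/mol too high.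

That first barrier is one number among several for the same saddle point. The first correction brings a barrier of 21.8 kcal/mol in electronic energy with zero-point energy above the separated molecules at ωB97M-V/def2-TZVP//B3LYP-D3(BJ)/def2-SVP in the gas phase. Next comes a barrier of 21.5 kcal/mol in enthalpy above the separated molecules at ωB97M-V/def2-TZVP//B3LYP-D3(BJ)/def2-SVP in the gas phase. The step to free energy brings a barrier of 33.7 kcal/mol in free energy (harmonic, 1 atm) above the separated molecules at ωB97M-V/def2-TZVP//B3LYP-D3(BJ)/def2-SVP in the gas phase. The other standard state gives a barrier of 31.8 kcal/mol in free energy (harmonic, 1 M) above the separated molecules at ωB97M-V/def2-TZVP//B3LYP-D3(BJ)/def2-SVP in the gas phase.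

The treatment of low modes after Grimme gives each vibration an entropy between that of a harmonic oscillator and that of a free rotor, the closer to the rotor the softer the vibration, while zero-point energy and enthalpy stay harmonic. With it, the saddle point stands at a barrier of 34.7 kcal/mol in free energy (low modes after Grimme, 1 atm) above the separated molecules at ωB97M-V/def2-TZVP//B3LYP-D3(BJ)/def2-SVP in the gas phase. The other standard state then gives a barrier of 32.8 kcal/mol in free energy (low modes after Grimme, 1 M) above the separated molecules at ωB97M-V/def2-TZVP//B3LYP-D3(BJ)/def2-SVP in the gas phase.

The method can be varied too: keeping the structures of the saddle point and of the minima on both sides as B3LYP-D3(BJ)/def2-SVP gave them, the barrier in electronic energy above the separated molecules in the gas phase is 15.8 kcal/mol at B3LYP-D3(BJ)/def2-SVP, 20.9 kcal/mol at B3LYP/6-31G(d), 19.9 kcal/mol at M06-2X/6-31G(d), 18.8 kcal/mol at PBE0-D3(BJ)/def2-TZVP and 21.2 kcal/mol at ωB97M-V/def2-TZVP. Set against the level of the geometries, in electronic energy in the gas phase, the change from B3LYP-D3(BJ)/def2-SVP to B3LYP/6-31G(d)//B3LYP-D3(BJ)/def2-SVP raises the barrier, counted from the separated molecules, by 5.1 kcal/mol. Likewise, in electronic energy in the gas phase, the change from B3LYP-D3(BJ)/def2-SVP to M06-2X/6-31G(d)//B3LYP-D3(BJ)/def2-SVP raises the barrier, counted from the separated molecules, by 4.1 kcal/mol. In the same way, in electronic energy in the gas phase, the change from B3LYP-D3(BJ)/def2-SVP to PBE0-D3(BJ)/def2-TZVP//B3LYP-D3(BJ)/def2-SVP raises the barrier, counted from the separated molecules, by 3.0 kcal/mol.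

Solvent comes at the end. For acetonitrile, going from the gas phase to a conductor-like polarizable continuum model of acetonitrile at B3LYP-D3(BJ)/def2-SVP, in electronic energy, raises the barrier, counted from the separated molecules, by 1.2 kcal/mol, and going from the gas phase to the SMD (solvation model based on density) continuum model of acetonitrile at B3LYP-D3(BJ)/def2-SVP, in electronic energy, moves the barrier, counted from the separated molecules, by 0.1 kcal/mol, which counts as about the same. For toluene, going from the gas phase to a conductor-like polarizable continuum model of toluene at B3LYP-D3(BJ)/def2-SVP, in electronic energy, moves the barrier, counted from the separated molecules, by 0.7 kcal/mol, which counts as about the same, and going from the gas phase to the SMD (solvation model based on density) continuum model of toluene at B3LYP-D3(BJ)/def2-SVP, in electronic energy, moves the barrier, counted from the separated molecules, by 0.3 kcal/mol, which counts as about the same.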